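Six atoms form the ring in which the bonds change, and the reaction as drawn names them: `[CH2:1]=[CH:6][CH:4]=[CH2:2].C[C:8]1=[CH:5]CCCC1=O>>C[C@:8]12C(=O)CCC[C@H:5]1[CH2:2][CH:4]=[CH:6][CH2:1]2`. As drawn, from left to right, this step is a Diels-Alder reaction.

The four carbons C1, C6, C4 and C2 come from the open-chain partner, while C8 and C5 are the two alkene carbons of the cyclic partner. C8 carries a methyl group and is bonded to the carbonyl carbon; C5 carries a hydrogen. Two bonds form: C1-C8 and C2-C5. C8-C5 drops to a single bond, as do C1-C6 and C4-C2, and C6-C4 rises to a double bond. The product is two six-membered rings that share the C8-C5 bond. The transition state is the exo one: the rest of the dienophile's ring, the ring that holds C8 and C5, points away from the diene's two inner carbons, C6 and C4.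

How high does this saddle point stand, and what does that height depend on? A barrier for this step is a number that comes with conditions attached. If the optimised structures are kept and only the level of theory is exchanged, what number takes its place?

For what comes next, unless something else is named, an energy here is an electronic energy at ωB97M-V/def2-TZVP on geometries from B3LYP-D3(BJ)/def2-SVP in the gas phase and a barrier is counted from the separated molecules. The calculation places this step at a barrier that comes to 22.3 kcal/mol above the separated molecules, in electronic energy at ωB97M-V/def2-TZVP//B3LYP-D3(BJ)/def2-SVP in the gas phase.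

Now the same structures at the other levels. With the saddle point and the minima on both sides kept as optimised at B3LYP-D3(BJ)/def2-SVP, the barrier in electronic energy above the separated molecules in the gas phase comes to 16.0 kcal/mol at B3LYP-D3(BJ)/def2-SVP, 19.8 kcal/mol at B3LYP-D3(BJ)/def2-TZVP, 14.0 kcal/mol at PBE0-D3(BJ)/def2-SVP, 19.7 kcal/mol at ωB97X-D/def2-SVP and 22.3 kcal/mol at ωB97M-V/def2-TZVP.

Each of these levels can also be set against the one that produced the geometries. Set against B3LYP-D3(BJ)/def2-SVP, B3LYP-D3(BJ)/def2-TZVP//B3LYP-D3(BJ)/def2-SVP raises the barrier, counted from the separated molecules, by 3.8 kcal/mol; both barriers are in electronic energy in the gas phase. In the next comparison, set against B3LYP-D3(BJ)/def2-SVP, ωB97X-D/def2-SVP//B3LYP-D3(BJ)/def2-SVP raises the barrier, counted from the separated molecules, by 3.7 kcal/mol; both barriers are in electronic energy in the gas phase. The remaining comparison runs as follows: set against B3LYP-D3(BJ)/def2-SVP, PBE0-D3(BJ)/def2-SVP//B3LYP-D3(BJ)/def2-SVP lowers the barrier, counted from the separated molecules, by 2.0 kcal/mol; both barriers are in electronic energy in the gas phase.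

Where does the step lead once the new ring has closed? The path shows a -28.4 kcal/mol reaction energy between the minima at the two ends of the path, in electronic energy at B3LYP-D3(BJ)/def2-SVP in the gas phase. The step carries a -32.4 kcal/mol reaction energy between the minima at the two ends of the path, in electronic energy at ωB97M-V/def2-TZVP//B3LYP-D3(BJ)/def2-SVP in the gas phase.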